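How high is the barrier for this step, and what does its transition state look like: `CO[c:8]1o[cH:5][cH:3][cH:9]1.Fc1ccccc1C[CH:2]=[O:1]>>CO[C@@:8]12O[C@@H:5]([CH:3]=[CH:9]1)[C@H:2](Cc1ccccc1F)[O:1]2`?

On seeing only these structures, a forecaster thought that the methoxy group on C8 would control the electronics of the whole step. Before following that thought, let us read the drawing together.

As drawn, from left to right, this step is a hetero-Diels-Alder reaction of a diene with a heterodienophile.

Partner A is `CO[c:8]1[cH:9][cH:3][cH:5]o1`, which bears C3, C5, C8 and C9, and partner B is `[O:1]=[CH:2]Cc1ccccc1F`, which bears O1 and C2.

Two bonds form, C5-C2 and C8-O1. In the drawing, C5-C3 and C9-C8 each drop to a single bond, C3-C9 rises to a double bond, and C2-O1 drops to a single bond. The ring oxygen ends up as a one-atom bridge between C5 and C8.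

Now back to the forecaster. The forecaster reasoned that the methoxy group would make partner A rich in electrons. It reasoned that C5 would carry nucleophilic character, and it reasoned that C8 could bear positive charge between the ring oxygen and the methoxy oxygen. In the forecaster's view, partner B would be the electrophile, with C2 poor in electrons and O1 rich. The forecaster concluded that C5 should attack C2 and that O1 should close onto C8 only after charge had developed. It pictured C5-C2 as the shorter bond at the transition state, and it pictured C8-O1 as the longer one.

The forecaster argued that three costs should weigh on the barrier: partner A would give up the stabilization of its ring, an aldehyde with no Lewis acid would be a weak partner, and the joining of two molecules would count against the free energy. It concluded that the reaction would be at best mildly favourable, so it judged that the transition state should sit late.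

Now let us turn to the calculation. It locates a saddle point with a single imaginary frequency of 332i cm-1. The path runs in one stage.

Start with the new carbon-carbon bond. The optimised structure has C5-C2 at 1.80 Å at the transition state. The forecast of 2.05 Å for C5-C2 was 0.25 Å too long.

Next comes the new carbon-oxygen bond, and the same structure has C8-O1 at 2.18 Å. The forecast of 2.55 Å for C8-O1 was 0.37 Å too long.

For comparison, the finished bonds have C5-C2 at 1.57 Å at the product end of the path and C8-O1 at 1.46 Å.

One convention is needed for the next question: by bond order is meant the Wiberg bond order in the IAO basis, by charge the IAO charge, at B3LYP-D3(BJ)/def2-SVP. So how far has each new bond come? The saddle point carries a C5-C2 bond order of 0.65 at the transition state and a C8-O1 bond order of 0.24. In terms of progress, C5-C2 stands at 68% of its change in bond order, and C8-O1 stands at 27% of its change in bond order. The two forming bonds have made 48% of their change in bond order on average. The blind forecast that the transition state would be late does not hold: the transition state is central.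

What about the frontier orbitals of the two partners? The gap from the HOMO of partner A to the LUMO of partner B at B3LYP-D3(BJ)/def2-SVP, 4.7 eV, is smaller than the gap from the HOMO of partner B to the LUMO of partner A at B3LYP-D3(BJ)/def2-SVP, 7.5 eV. Across the saddle point, partner A has given up 0.39 e of charge at the transition state.

That leaves the energies, so we need their convention: unless the sentence names something else, read every energy as free energy (low modes after Grimme, 1 M) at ωB97M-V/def2-TZVP on geometries from B3LYP-D3(BJ)/def2-SVP in the gas phase and every barrier as measured from the separated molecules. The step as a whole comes to a reaction energy of 8.9 kcal/mol at ωB97M-V/def2-TZVP//B3LYP-D3(BJ)/def2-SVP in the gas phase, in free energy (low modes after Grimme, 1 M), between the separate, relaxed molecules of the two sides.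

Finally, we reach the climb itself. Keeping the structures of the saddle point and of the minima on both sides as B3LYP-D3(BJ)/def2-SVP gave them, the barrier in free energy (low modes after Grimme, 1 M) above the separated molecules in the gas phase is 24.5 kcal/mol at B3LYP-D3(BJ)/def2-SVP, 33.4 kcal/mol at B3LYP/6-31G(d), 24.8 kcal/mol at M06-2X/6-31G(d), 30.5 kcal/mol at ωB97X-D/def2-TZVP and 27.6 kcal/mol at ωB97M-V/def2-TZVP. The blind forecast of 32.0 kcal/mol for the barrier in free energy (low modes after Grimme, 1 M) above the separated molecules at ωB97M-V/def2-TZVP//B3LYP-D3(BJ)/def2-SVP in the gas phase was 4.4 kcal/mol too high.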